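Two bonds have to be made in `CC[CH:9]=[N+:2]=[N-:1].COC(OC)[C:8]#[C:7]C>>CC[C@@H:9]1[N:2]=[N:1][C:8](C(OC)OC)=[C:7]1C`: C9-C7 and N1-C8. No bond is drawn as broken outright. In `CC[CH:9]=[N+:2]=[N-:1]`, C9 carries an ethyl group and one hydrogen and is doubly bonded to N2, which holds the formal positive charge, while the terminal N1 holds the formal negative charge. In `C[C:7]#[C:8]C(OC)OC`, the triple bond C7-C8 has a methyl group on C7 and a dimethoxymethyl group on C8. The drawing of `CC[C@@H:9]1[N:2]=[N:1][C:8](C(OC)OC)=[C:7]1C` has a five-membered ring in which C9, N2, N1, C8 and C7 stand in that order. C9-N2 drops to a single bond. C7-C8 is drawn double in the ring, and N2-N1 is drawn double on both sides. The ethyl group stays on C9, the methyl group on C7 and the dimethoxymethyl group on C8.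

The step drawn here, read from left to right, is a 1,3-dipolar cycloaddition of a diazo compound to an alkyne.

The structures give the connectivity at both ends of the step and say nothing on energies or on how the bonds change between those ends; for that the calculation has to be read. Energies and bond orders enter from here on. Unless something else is named, an energy here is an electronic energy at B3LYP-D3(BJ)/def2-SVP in the gas phase and a barrier is counted from the complex of the two partners. The bond orders are of Wiberg's kind, in the IAO basis and the charges are IAO charges.

How far apart do C9 and C7 stand, and N1 and C8, at the opening of the stretch in which the bonds change? In the calculation, 3% into the stretch of the path in which the bonds change, the electronic energy at B3LYP-D3(BJ)/def2-SVP in the gas phase stands at 13.6 kcal/mol above the complex of the two partners; C9-C7 is 2.64 Å long (bond order 0.06), N1-C8 is 2.60 Å long (0.06).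

Where along that stretch does the transition state lie? The transition state lies at 32% of the stretch of the path in which the bonds change. How high does that saddle point stand over the complex? The calculation gives a barrier that comes to 20.0 kcal/mol above the complex of the two partners, in electronic energy at B3LYP-D3(BJ)/def2-SVP in the gas phase, and beside it stands a barrier that comes to 20.8 kcal/mol above the complex of the two partners, in electronic energy at ωB97M-V/def2-TZVP//B3LYP-D3(BJ)/def2-SVP in the gas phase. Is the transition state early or late by the measure of its bonds? Early or late is judged here by the bond orders: on average the two forming bonds have come 26% of their way at the transition state (early under 40%, late over 60%), which makes it early; the place on the way, in per cent of the stretch, is a second measure. Along the path the bonds change in one stage.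

What lengths and bond orders do C9-C7 and N1-C8 have at the far side of the stretch? In the optimised path, 99% into the stretch of the path in which the bonds change, the electronic energy at B3LYP-D3(BJ)/def2-SVP in the gas phase stands at 32.5 kcal/mol below the complex of the two partners; C9-C7 is 1.55 Å long (bond order 0.98), N1-C8 is 1.52 Å long (1.01). From the point at 99% of that stretch the energy has 14.9 kcal/mol yet to fall to the minimum at the product end of the path. As computed, the step has a -47.4 kcal/mol reaction energy between the minima at the two ends of the path, in electronic energy at B3LYP-D3(BJ)/def2-SVP in the gas phase.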